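`C[Si](C)(C)Cc1ccc[n:9][c:5]1[N:7]=[N+:8]=[N-:6]`

One bond has to be made: N9-N6. Nothing has to be cut outright. C5-N7 and N8-N6 stay in place as connections, and both are on my list of bonds to watch. Here is the step as drawn: `C[Si](C)(C)Cc1ccc[n:9][c:5]1[N:7]=[N+:8]=[N-:6]>>C[Si](C)(C)Cc1ccc[n:9]2[c:5]1[n:7][n:8][n:6]2`. As drawn, from left to right, this step is an azide-tetrazole ring closure.

Now I read the atoms. The chain N7, N8, N6 hangs on C5 through N7. N8 carries the formal plus charge and N6 the formal minus charge. C5 is a ring carbon, and it is bonded to the ring nitrogen N9. N9 bears no bond to the chain yet. So N6 bonds to N9 and a ring closes. I count the new ring in the product: four nitrogens and one carbon, five atoms, fused to the six-membered ring. The formal charges are gone in the product as drawn. The ring carbon next to C5 carries the trimethylsilylmethyl group, and that group has no atom among the bonds on my list. All the atoms on the list sit in one molecule, so this is an intramolecular step with one reactant and one product.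

I have the structures. Now I need energies, and I fix the terms. Barriers are counted from the minimum at the reactant end of the path; unless something else is named they are given in electronic energy, in the gas phase, at B3LYP-D3(BJ)/def2-SVP. Charges are IAO charges and bond orders are Wiberg bond orders in the IAO basis.

I follow one distance along the way, the gap between N9 and N6. 1% into the stretch of the path in which the bonds change, the electronic energy at B3LYP-D3(BJ)/def2-SVP in the gas phase stands at 12.8 kcal/mol above the minimum at the reactant end of the path; N9-N6 is 2.47 Å long (bond order 0.09).

Where does the transition state lie? The transition state lies at 45% of the stretch of the path in which the bonds change. How high does the path go there? The calculation gives a barrier of 18.7 kcal/mol in electronic energy above the minimum at the reactant end of the path at B3LYP-D3(BJ)/def2-SVP in the gas phase. Beside it stands a barrier of 18.8 kcal/mol in electronic energy above the minimum at the reactant end of the path at ωB97M-V/def2-TZVP//B3LYP-D3(BJ)/def2-SVP in the gas phase.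

What kind of transition state is this, judged by the bonds? Judged by how far the bond changes have come, the transition state is early. In how many stages do the bonds change? Along the path the bonds change in one stage. At which point does the new bond N9-N6 reach the middle of its change? N9-N6 reaches half of its change at 60% of the stretch of the path in which the bonds change.

I go back to N9 and N6 and take their distance once more. 96% into the stretch of the path in which the bonds change, the electronic energy at B3LYP-D3(BJ)/def2-SVP in the gas phase stands at 3.3 kcal/mol above the minimum at the reactant end of the path; N9-N6 is 1.45 Å long (bond order 1.08). The point at 96% of that stretch is not the path's end: its energy stands 4.7 kcal/mol above the minimum at the product end of the path. The step comes with a reaction energy in electronic energy between the minima at the two ends of the path at B3LYP-D3(BJ)/def2-SVP in the gas phase that comes to -1.4 kcal/mol.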